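What barrier and what transition state does the step to `C[C:2]1=[C:4](C)[O:7][S:8][CH2:1]1` have? On seeing the structures the forecaster pictured a carbon-sulfur-oxygen dipole adding across a triple bond. Partner A is `[CH2:1]=[S+:8][O-:7]`, which bears C1, O7 and S8, and partner B is `C[C:2]#[C:4]C`, which bears C2 and C4. In the drawn product C1 is joined to C2 and O7 is joined to C4, which closes a ring of five atoms. C1-C2 and O7-C4 are the two new bonds. C2-C4 drops to a double bond, and C1-S8 drops to a single bond.

The forecaster reasoned that two methyl groups offer no strong donor-acceptor match to lower the barrier. It argued that partner B would have to bend at both ends and that this should cost more than bending an alkene. It thought the weak carbon-sulfur pi bond of partner A would partly compensate. The forecaster assumed that joining two molecules into one would carry a heavy entropy cost, and it reasoned that the free-energy barrier should sit well above the electronic one. From these terms the forecaster inferred one figure for the free-energy barrier. It judged that the wide spread of the two ends of partner A should keep both forming bonds long. The forecaster concluded that turning a triple bond and a weak pi bond into two sigma bonds would release much energy. It inferred that the transition state should therefore lie early, with both forming bonds still much longer than their final single bonds.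

Now to the calculation. The question of height comes next, and it needs a convention: what follows is free energy (harmonic, 1 M) at ωB97M-V/def2-TZVP on geometries from B3LYP-D3(BJ)/def2-SVP in the gas phase wherever nothing else is named, with each barrier counted from the separated molecules. Split into its terms, the 12.8 kcal/mol of electronic energy to distort partner A, the 11.3 kcal/mol of electronic energy to distort partner B and the electronic interaction energy of -10.7 kcal/mol between them add up to the barrier of 13.4 kcal/mol in electronic energy above the separated molecules at B3LYP-D3(BJ)/def2-SVP in the gas phase. The height asked for is a barrier in free energy (harmonic, 1 M) above the separated molecules at ωB97M-V/def2-TZVP//B3LYP-D3(BJ)/def2-SVP in the gas phase that comes to 35.1 kcal/mol. The blind forecast of 27.0 kcal/mol for the barrier in free energy (harmonic, 1 M) above the separated molecules at ωB97M-V/def2-TZVP//B3LYP-D3(BJ)/def2-SVP in the gas phase came out 8.1 kcal/mol too low. Across the whole step the calculation has a reaction energy in free energy (harmonic, 1 M) between the separate, relaxed molecules of the two sides at ωB97M-V/def2-TZVP//B3LYP-D3(BJ)/def2-SVP in the gas phase that comes to -35.5 kcal/mol.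

The next question is how the two new bonds look where the energy peaks. Take the carbon-carbon bond. The path ends with a C1-C2 distance of 1.51 Å at the product end of the path, and the optimised structure has a C1-C2 distance of 2.13 Å at the transition state. The forecast of 2.25 Å for C1-C2 came out 0.12 Å too long, which counts as a hit. Now the carbon-oxygen bond. The path ends with an O7-C4 distance of 1.37 Å at the product end of the path, and the optimised structure has an O7-C4 distance of 2.33 Å at the transition state. The forecast of 2.38 Å for O7-C4 came out 0.05 Å too long, which counts as a hit.

That leaves the look of the transition state, and for this the charges are IAO charges and the bond orders are of Wiberg's kind, in the IAO basis, at B3LYP-D3(BJ)/def2-SVP. The forming bonds carry a bond order of 0.38 for C1-C2 at the transition state and a bond order of 0.24 for O7-C4. Beside them stand a bond order of 1.36 for C1-S8, a bond order of 2.41 for C2-C4 and a bond order of 1.17 for S8-O7. Between the partners the calculation also registers charge: partner A has taken up 0.10 e of charge at the transition state, and partner B has given up 0.10 e of charge at the transition state. C1-C2 has covered 38% of the way to its product bond order at the transition state, and O7-C4 has covered 23% of the way to its product bond order. On average the two forming bonds stand at 30% of their change in bond order. Along the path the bonds change in one stage. On the position along the path, the blind forecast that the transition state would be early holds: the saddle point is early.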